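The first molecule, `[O-:3]/[S+:7]=[CH:9]/C1CCC1`, has a cyclobutyl group on C9. C9 is double-bonded to S7, which carries O3; S7 bears a positive formal charge and O3 a negative one. The second molecule, the alkyne `C[C:2]#[C:5]Br`, has a methyl group on C2 and a bromine atom on C5, and C2 and C5 are joined by the triple bond. C9 and O3 are the two ends of the three-atom unit, and C2 and C5 are the atoms that must bond to them.

Which end goes to which alkyne carbon? Two pairings are possible. In `C1CC(/[CH:9]=[S+:7]/[O-:3])C1.C[C:2]#[C:5]Br>>C[C:2]1=[C:5](Br)[C@H:9](C2CCC2)[S:7][O:3]1`, the bromo-bearing carbon at carbon path, C9-C5 and O3-C2 form. In `C1CC(/[CH:9]=[S+:7]/[O-:3])C1.C[C:2]#[C:5]Br>>C[C:2]1=[C:5](Br)[O:3][S:7][C@@H:9]1C1CCC1`, the bromo-bearing carbon at oxygen path, C9-C2 and O3-C5 form. In both, the reacting atoms make a ring of five atoms at the transition state. The bromine-bearing ring carbon stands beside C9 in the first product and beside O3 in the second.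

What would the structures alone lead one to expect? The forecaster reasoned that O3 would be the nucleophilic end and C9 the soft, electron-poor end. It reasoned that the bromine would bias the alkyne more strongly than the methyl group. That bias should send the nucleophilic end to C2 and leave C5 for C9. The forecaster argued that the cyclobutyl group on C9 would rather sit beside the long carbon-bromine bond than beside the methyl group. The other pairing should force O3 onto a carbon with partial negative character, at a cost in energy. The forecaster expected that the bromo-bearing carbon at carbon path would have the lower barrier. The forecaster judged that a moderate gap would separate the two barriers.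

What follows is electronic energy at ωB97M-V/def2-TZVP on geometries from B3LYP-D3(BJ)/def2-SVP in the gas phase wherever nothing else is named, with each barrier counted from the separated molecules. As for the order of the two barriers, the blind forecast that the bromo-bearing carbon at carbon path would have the lower barrier holds: the barrier in electronic energy above the separated molecules at ωB97M-V/def2-TZVP//B3LYP-D3(BJ)/def2-SVP in the gas phase on the bromo-bearing carbon at oxygen path, 24.4 kcal/mol, is higher than that on the bromo-bearing carbon at carbon path, 20.4 kcal/mol. The blind forecast of 2.0 kcal/mol for the gap by which the bromo-bearing carbon at carbon path would lie below the other, both barriers taken in electronic energy above the separated molecules at ωB97M-V/def2-TZVP//B3LYP-D3(BJ)/def2-SVP in the gas phase, came out 2.0 kcal/mol too small, which counts as a hit.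

How do the two paths stand against each other? The barrier in electronic energy above the separated molecules at ωB97M-V/def2-TZVP//B3LYP-D3(BJ)/def2-SVP in the gas phase of the bromo-bearing carbon at carbon path lies 4.0 kcal/mol below that of the bromo-bearing carbon at oxygen path. The bromo-bearing carbon at carbon path is favoured over the bromo-bearing carbon at oxygen path, of the paths computed.

How far have the new bonds come at each saddle point? By bond order is meant the Wiberg bond order in the IAO basis, by charge the IAO charge, at B3LYP-D3(BJ)/def2-SVP. C9-C5 has made 31% of its change in bond order at the transition state of the bromo-bearing carbon at carbon path, and O3-C2 has made 24% of its change in bond order. The other pairing has its own two bonds to follow. C9-C2 has made 31% of its change in bond order at the transition state of the bromo-bearing carbon at oxygen path, and O3-C5 has made 26% of its change in bond order. The transition state is early in both paths.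

Where does the charge sit at the two saddle points? The sulfine carbon comes up for inspection straight away: the charge on C9 at the transition state of the bromo-bearing carbon at oxygen path, -0.28 e, and that at the transition state of the bromo-bearing carbon at carbon path, -0.27 e, are about the same. The partner end of the three-atom unit shows a charge of -0.72 e on O3 at the transition state of the bromo-bearing carbon at carbon path, set beside a charge of -0.70 e on O3 at the transition state of the bromo-bearing carbon at oxygen path. On the alkyne carbons the calculation has a charge of -0.25 e on C5 at the transition state of the bromo-bearing carbon at carbon path and a charge of 0.06 e on C2. The same two atoms show a charge of -0.09 e on C2 at the transition state of the bromo-bearing carbon at oxygen path and a charge of -0.12 e on C5.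

What do the two finished rings hold against the starting molecules? The reaction energy in electronic energy between the separate, relaxed molecules of the two sides at ωB97M-V/def2-TZVP//B3LYP-D3(BJ)/def2-SVP in the gas phase on the bromo-bearing carbon at carbon path, -59.3 kcal/mol, is lower than that on the bromo-bearing carbon at oxygen path, -55.5 kcal/mol.

How do the two barriers stand at the level of the geometries? The barrier in electronic energy above the separated molecules at B3LYP-D3(BJ)/def2-SVP in the gas phase on the bromo-bearing carbon at carbon path, 9.9 kcal/mol, is lower than that on the bromo-bearing carbon at oxygen path, 14.3 kcal/mol.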